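Which bonds have to be made and broken in `CC[N-:2]/[N+:7](C)=[N:3]/C.FC(F)(F)[C:4]#[CH:1]>>CC[N:2]1[N:7](C)[N:3](C)[C:4](C(F)(F)F)=[CH:1]1`? As drawn, from left to right, this step is a 1,3-dipolar cycloaddition of an azimine to an alkyne.

What has to be made? N3-C4 forms and N2-C1 forms: two new bonds, each joining an end nitrogen of the azimine to a carbon of the alkyne.

What has to be broken? As drawn, no connection between two atoms breaks outright. N3-N7 drops to a single bond from a double bond. C4-C1 drops to a double bond from a triple bond. N2-N7 is drawn as a single bond on both sides.

What sits at these atoms? The azimine `CC[N-:2]/[N+:7](C)=[N:3]/C` is a chain of three nitrogens, N2, N7 and N3, and each of them carries a carbon group. N2 at one end bears the ethyl group and a formal negative charge. N7 in the middle bears a methyl group and a formal positive charge. N3 at the other end bears a second methyl group. The alkyne `[CH:1]#[C:4]C(F)(F)F` has a hydrogen on its terminal carbon C1 and the trifluoromethyl group on C4.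

How do the two molecules pair up? The ethyl-bearing N2 meets the hydrogen-bearing C1, and the methyl-bearing N3 meets C4, the carbon with the trifluoromethyl group.

What is new in the product `CC[N:2]1[CH:1]=[C:4](C(F)(F)F)[N:3](C)[N:7]1C`? It has a ring of five atoms, with three nitrogens in a row and C4-C1 as the ring's double bond. The formal charges are gone, and N2, N7 and N3 each hold three single bonds.

Gas phase, electronic energies, barriers from the separated molecules; the geometries come from B3LYP-D3(BJ)/def2-SVP. This step's barrier reads 14.0 kcal/mol at B3LYP-D3(BJ)/def2-SVP and 19.2 kcal/mol at ωB97M-V/def2-TZVP, a move by +5.2 kcal/mol. Its class, 255 steps computed alike, has a median of +6.0 kcal/mol for that change, with eight of ten from +3.8 kcal/mol to +7.3 kcal/mol: this step lies inside that span. In eight of ten or more of these steps the class's median, added to the barrier at B3LYP-D3(BJ)/def2-SVP, gave the barrier at ωB97M-V/def2-TZVP to within 2.2 kcal/mol: on a next step of the class computed alike allow for that much. This step's own sum, 20.0 kcal/mol, misses its barrier at ωB97M-V/def2-TZVP by 0.8 kcal/mol: within the allowance.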